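`Cl[C:5]([CH:1]=[CH2:9])=[CH2:2].C/[CH:8]=[CH:6]/C=O`

Note to self, for the level comparison. Chlorine sits on C5, an inner carbon of the diene `Cl[C:5]([CH:1]=[CH2:9])=[CH2:2]`, and C2 and C9 are its two methylene ends. In `C/[CH:8]=[CH:6]/C=O` a methyl group sits on C8 and a formyl group on C6. The whole step as drawn: `Cl[C:5]([CH:1]=[CH2:9])=[CH2:2].C/[CH:8]=[CH:6]/C=O>>C[C@H:8]1[CH2:2][C:5](Cl)=[CH:1][CH2:9][C@@H:6]1C=O`. Read across the arrow, C9-C6 and C2-C8 are the two new bonds, C1-C5 rises to a double bond, and C9-C1, C5-C2 and C6-C8 each drop to a single bond. In the product a ring of six carbons has closed, with the chlorine-bearing C5 joined to C2 and C2 joined to the methyl-bearing C8; on the other side of the ring, C9 is joined to the formyl-bearing C6. The step drawn here, read from left to right, is a Diels-Alder reaction.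

The saddle point and the minima on both sides were optimised at B3LYP-D3(BJ)/def2-SVP in gas phase, and every other level here is a single point on those geometries. At that saddle point the reacting atoms form a ring of six atoms, and the transition state is endo, with the formyl group s-cis to the C6-C8 double bond. How high is the barrier at the level that found the saddle point, what do the other levels give as single points, and how far does each stand from the opening number?

From here on, what follows is electronic energy at B3LYP-D3(BJ)/def2-SVP in the gas phase, with each barrier counted from the separated molecules, wherever nothing else is named. The level that found the saddle point assigns a barrier that comes to 12.7 kcal/mol in electronic energy above the separated molecules at B3LYP-D3(BJ)/def2-SVP in the gas phase. Taking the single points in turn, the calculation yields a barrier that comes to 22.8 kcal/mol in electronic energy above the separated molecules at B3LYP/def2-SVP//B3LYP-D3(BJ)/def2-SVP in the gas phase. The next one brings a barrier that comes to 15.2 kcal/mol in electronic energy above the separated molecules at M06-2X/6-31G(d)//B3LYP-D3(BJ)/def2-SVP in the gas phase. Then comes a barrier that comes to 14.1 kcal/mol in electronic energy above the separated molecules at PBE0-D3(BJ)/def2-TZVP//B3LYP-D3(BJ)/def2-SVP in the gas phase. The final single point gives a barrier that comes to 18.8 kcal/mol in electronic energy above the separated molecules at ωB97X-D/6-311+G(d,p)//B3LYP-D3(BJ)/def2-SVP in the gas phase.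

Now the reaction energies, from the separated reactants to the product. The level of the optimisation assigns a -42.6 kcal/mol reaction energy in electronic energy between the separate, relaxed molecules of the two sides at B3LYP-D3(BJ)/def2-SVP in the gas phase. In the same order of single points come a -33.5 kcal/mol reaction energy in electronic energy between the separate, relaxed molecules of the two sides at B3LYP/def2-SVP//B3LYP-D3(BJ)/def2-SVP in the gas phase and a -49.2 kcal/mol reaction energy in electronic energy between the separate, relaxed molecules of the two sides at M06-2X/6-31G(d)//B3LYP-D3(BJ)/def2-SVP in the gas phase. Then come a -46.1 kcal/mol reaction energy in electronic energy between the separate, relaxed molecules of the two sides at PBE0-D3(BJ)/def2-TZVP//B3LYP-D3(BJ)/def2-SVP in the gas phase and a -45.1 kcal/mol reaction energy in electronic energy between the separate, relaxed molecules of the two sides at ωB97X-D/6-311+G(d,p)//B3LYP-D3(BJ)/def2-SVP in the gas phase.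

Back to the barrier, each level set against the geometry's own, in the same order. Start with the dispersion term: at B3LYP-D3(BJ)/def2-SVP, in electronic energy, the D3(BJ) dispersion term lowers the barrier, counted from the separated molecules, by 10.1 kcal/mol. Next, from B3LYP-D3(BJ)/def2-SVP to M06-2X/6-31G(d)//B3LYP-D3(BJ)/def2-SVP the barrier, counted from the separated molecules, rises by 2.5 kcal/mol; both barriers are in electronic energy in the gas phase. After that, from B3LYP-D3(BJ)/def2-SVP to PBE0-D3(BJ)/def2-TZVP//B3LYP-D3(BJ)/def2-SVP the barrier, counted from the separated molecules, rises by 1.4 kcal/mol; both barriers are in electronic energy in the gas phase. And for the final single point, from B3LYP-D3(BJ)/def2-SVP to ωB97X-D/6-311+G(d,p)//B3LYP-D3(BJ)/def2-SVP the barrier, counted from the separated molecules, rises by 6.1 kcal/mol; both barriers are in electronic energy in the gas phase.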